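The two reactions share one alkyne, `N#C[C:1]#[C:7]C#N`, whose carbons C1 and C7 each carry a cyano group. The other partner is `C[N-:9][N+:5]#[C:2]c1ccc(F)cc1` in one member and `C[N-:9][N+:5]#[C:2]C(F)(F)F` in the other: a methyl group on N9, then N5, then C2, and on C2 the group that varies, 4-fluorophenyl or trifluoromethyl. The change sits directly on a reacting atom. The 4-fluorophenyl member is drawn in full as `C[N-:9][N+:5]#[C:2]c1ccc(F)cc1.N#C[C:1]#[C:7]C#N>>C[n:9]1[n:5][c:2](-c2ccc(F)cc2)[c:1](C#N)[c:7]1C#N`. C2-C1 forms, N9-C7 forms, and the product ring has five atoms: N9, N5, C2, C1 and C7. The trifluoromethyl member closes the same ring, to `Cn1nc(C(F)(F)F)c(C#N)c1C#N`.

The forecaster reasoned that the cyano groups would make the alkyne draw electron density from its partner. It reasoned that the 4-fluorophenyl group would act as a mild donor through conjugation, and that the trifluoromethyl group would withdraw density and leave a poor match for the alkyne. The forecaster expected the 4-fluorophenyl member to have the lower barrier, and it expected the twisting of the aryl group to take back part of that advantage.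

The level is ωB97M-V/def2-TZVP//B3LYP-D3(BJ)/def2-SVP in the gas phase, the energies are given in electronic energy and a barrier is counted from the separated molecules, unless something else is named. The blind forecast that the 4-fluorophenyl member would have the lower barrier holds: the barrier in electronic energy above the separated molecules at ωB97M-V/def2-TZVP//B3LYP-D3(BJ)/def2-SVP in the gas phase for the 4-fluorophenyl member, -3.8 kcal/mol, is lower than that for the trifluoromethyl member, 3.3 kcal/mol. On the size of the difference, the blind forecast of 2.0 kcal/mol for the gap by which the 4-fluorophenyl member would lie below the other, both barriers taken in electronic energy above the separated molecules at ωB97M-V/def2-TZVP//B3LYP-D3(BJ)/def2-SVP in the gas phase, came out 5.1 kcal/mol too small. In the calculation, the barrier in electronic energy above the separated molecules at ωB97M-V/def2-TZVP//B3LYP-D3(BJ)/def2-SVP in the gas phase of the 4-fluorophenyl member lies 7.1 kcal/mol below that of the trifluoromethyl member. For comparison, the barrier in electronic energy above the separated molecules at B3LYP-D3(BJ)/def2-SVP in the gas phase for the 4-fluorophenyl member, -6.8 kcal/mol, is lower than that for the trifluoromethyl member, -0.4 kcal/mol.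

Now the transition states of the two members. The bond orders are of Wiberg's kind, in the IAO basis and the charges are IAO charges, at B3LYP-D3(BJ)/def2-SVP. The transition state is early in both members. The bond to ask about comes from the varied carbon, C2-C1, and beside it stands N9-C7 at the methylated nitrogen. C2-C1 and N9-C7 are about equally far along at the transition state of the trifluoromethyl member, and at the transition state of the 4-fluorophenyl member, N9-C7 and C2-C1 are about equally far along. Set side by side, the two members are about the same in the share of its change in bond order that C2-C1 has made, the share of its change in bond order that N9-C7 has made and the charge on C7, all at the transition state.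

Next come the charges on the reacting carbons. On the carbon that bears the group, the charge on C2 at the transition state of the 4-fluorophenyl member, 0.03 e, is more positive than that at the transition state of the trifluoromethyl member, -0.05 e. At the alkyne carbon that meets it, the charge on C1 at the transition state of the trifluoromethyl member, -0.03 e, is more positive than that at the transition state of the 4-fluorophenyl member, -0.06 e. The step ends in the closed ring, and the reaction energy in electronic energy between the separate, relaxed molecules of the two sides at ωB97M-V/def2-TZVP//B3LYP-D3(BJ)/def2-SVP in the gas phase for the trifluoromethyl member, -119.3 kcal/mol, is higher than that for the 4-fluorophenyl member, -120.4 kcal/mol.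

One atom remains, the nitrogen that carries the methyl group: the charge on N9 at the transition state of the 4-fluorophenyl member, -0.18 e, is more negative than that at the transition state of the trifluoromethyl member, -0.13 e. Does the charge on N9 go along with the barrier in this pair?

In this pair the lower barrier in electronic energy above the separated molecules at ωB97M-V/def2-TZVP//B3LYP-D3(BJ)/def2-SVP in the gas phase goes with the more negative charge on N9 at the transition state.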